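The drawing shows which groups sit on or next to the reacting atoms: `Clc1ccc([C:4]#[N+:6][S-:7])cc1.C[CH:8]=[CH2:2]>>C[C@@H:8]1[C:4](c2ccc(Cl)cc2)=[N:6][S:7][CH2:2]1`.

The step drawn here, read from left to right, is a 1,3-dipolar cycloaddition of a nitrile sulfide to an alkene.

What does each molecule bring? In `Clc1ccc([C:4]#[N+:6][S-:7])cc1`, a chain of C4, N6 and S7 carries a triple bond between C4 and N6, a formal positive charge on N6 and a formal negative charge on S7. C4 bears a phenyl ring with chlorine in the para position. In `C[CH:8]=[CH2:2]`, which is propene, C8 bears a methyl group and one hydrogen, C2 is the methylene end, and C8-C2 is a double bond.

Which bonds change? Two bonds form: C4-C8, to the carbon with the methyl group, and S7-C2, to the methylene end. C8-C2 drops to a single bond. C4-N6, triple in the reactant, is a double bond in the product.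

What does the product look like? `C[C@H:8]1[CH2:2][S:7][N:6]=[C:4]1c1ccc(Cl)cc1` has a five-membered ring, and N6 and S7 carry no formal charge. C8 is a stereocentre there, drawn as a single enantiomer.

Each barrier stands above the separated molecules; the level is B3LYP-D3(BJ)/def2-SVP throughout, and the kind of energy is electronic; the structures are the gas-phase ones throughout, and a solvent model is laid on them in single-point calculations.

In the gas phase this step's barrier is 6.1 kcal/mol; in a conductor-like polarizable continuum model of toluene it is 7.4 kcal/mol, a shift of +1.3 kcal/mol with the change of medium.

Among the steps counted for the class, 570 in all, the median of the shifts is +1.4 kcal/mol, and +0.9 kcal/mol to +2.3 kcal/mol is the span of eight in ten; this step is one of the counted; it lies within that span.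

When a further step of the class is taken up, add 1.4 kcal/mol to its barrier in the gas phase to estimate the one in the conductor-like model of toluene; the margin on that is 0.9 kcal/mol, the span's greatest distance from the median; such a margin leaves the continuum model's own error aside; more than half of the median shift is margin here (0.9 kcal/mol of 1.4 kcal/mol): the direction carries to a further step, the size much less so.

Worked through for this step, 6.1 kcal/mol plus 1.4 kcal/mol equals 7.5 kcal/mol, beside 7.4 kcal/mol computed in the conductor-like model of toluene; the gap, 0.1 kcal/mol, lies inside the margin; had nothing been added, 1.3 kcal/mol would lie between the two.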